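Notes to self, reading the drawing `CO[C:4]1=[C:8](C(F)(F)F)[C@H:7]2CC[C@@H:1]1[C:3]2=[O:2]>>CO[C:4]1=[CH:1]CC[CH:7]=[C:8]1C(F)(F)F.[C-:3]#[O+:2]`: C4 carries a methoxy group, its neighbour C8 carries a trifluoromethyl group, and C3 is a carbonyl carbon with O2 on it.

As drawn, from left to right, this step is a cheletropic loss of carbon monoxide from a cyclic ketone to a diene.

Left side: one molecule, a bicyclic ketone. Its six-membered carbon ring runs C1, C4, C8, C7, then through two methylene carbons back to C1, and C8-C4 is the double bond in that ring. C3 bridges the ring, bonded to C1 and to C7, and each of those two carbons bears one hydrogen.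

Right side: two molecules. One is the diene, the six-membered carbon ring without C3. The other is carbon monoxide, made of C3 and O2, with a formal minus charge on C3 and a formal plus charge on O2.

Bonds: C7-C3 breaks and C1-C3 breaks, and these are the two links that hold C3 to the ring. No bond forms between atoms that were apart on the left. In the ring, C4-C1 rises to a double bond, C7-C8 rises to a double bond, and C8-C4 drops to a single bond. C3-O2 is drawn double on the left and triple on the right.

A reaction energy is the difference between the separate, relaxed molecules of the two sides; the comparison is of electronic energies in the gas phase; both levels are run on one set of geometries, from B3LYP-D3(BJ)/def2-SVP.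

The reaction energy of this step is 8.9 kcal/mol at B3LYP-D3(BJ)/def2-SVP, 5.2 kcal/mol at ωB97M-V/def2-TZVP; the shift is -3.7 kcal/mol.

In this class, with 454 steps counted, the median shift is -4.6 kcal/mol, with eight of ten between -6.5 kcal/mol and -3.4 kcal/mol; this step is among those counted and lies inside that span.

As to a further step of the class, take 4.6 kcal/mol off its reaction energy at B3LYP-D3(BJ)/def2-SVP to estimate the one at ωB97M-V/def2-TZVP; the margin is 1.9 kcal/mol (how far the span above reaches from its median); such a margin covers the move from one level to the other and says nothing of the error left at the second.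

On this step: 8.9 kcal/mol less 4.6 kcal/mol gives 4.3 kcal/mol, against 5.2 kcal/mol at ωB97M-V/def2-TZVP, a gap of 0.9 kcal/mol, inside the margin.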